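The bonds to be made in `N#Cc1ccc([N:8]=[N+:1]=[N-:4])cc1.CO/[CH:5]=[CH:3]/C#N>>CO[C@@H:5]1[N:4]=[N:1][N:8](c2ccc(C#N)cc2)[C@H:3]1C#N` are N8-C3 and N4-C5. No bond has to break outright, but N8-N1 drops to a single bond, and C3-C5 drops to a single bond. N8 carries the benzene ring with its cyano group, C3 carries another cyano group, and C5 carries the methoxy group. The atoms C3, C5, N4, N1 and N8 close a five-membered ring in the product.

The step drawn here, read from left to right, is a 1,3-dipolar cycloaddition of an azide to an alkene.

Where does the structure of the crossing point come from? The saddle point and the minima on both sides were optimised at B3LYP-D3(BJ)/def2-SVP in the gas phase, and at the saddle point the reacting atoms form a ring of five atoms. Every other level here is a single point on those geometries.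

How high is the barrier on each level? Unless the sentence names something else, read every energy as electronic energy at B3LYP-D3(BJ)/def2-SVP in the gas phase and every barrier as measured from the separated molecules. The optimised saddle point carries a barrier of 20.0 kcal/mol in electronic energy above the separated molecules at B3LYP-D3(BJ)/def2-SVP in the gas phase. The first single point yields a barrier of 25.6 kcal/mol in electronic energy above the separated molecules at B3LYP/6-31G(d)//B3LYP-D3(BJ)/def2-SVP in the gas phase. The second brings a barrier of 27.4 kcal/mol in electronic energy above the separated molecules at B3LYP/def2-SVP//B3LYP-D3(BJ)/def2-SVP in the gas phase. A third single point returns a barrier of 23.7 kcal/mol in electronic energy above the separated molecules at M06-2X/6-31G(d)//B3LYP-D3(BJ)/def2-SVP in the gas phase. The fourth comes out at a barrier of 24.6 kcal/mol in electronic energy above the separated molecules at ωB97X-D/def2-SVP//B3LYP-D3(BJ)/def2-SVP in the gas phase.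

What separates the two ends of the step, the azide and the alkene on the left and the ring on the right? The optimised minima carry a -16.6 kcal/mol reaction energy in electronic energy between the separate, relaxed molecules of the two sides at B3LYP-D3(BJ)/def2-SVP in the gas phase. The first single point on them yields a -11.2 kcal/mol reaction energy in electronic energy between the separate, relaxed molecules of the two sides at B3LYP/6-31G(d)//B3LYP-D3(BJ)/def2-SVP in the gas phase. The second brings a -9.7 kcal/mol reaction energy in electronic energy between the separate, relaxed molecules of the two sides at B3LYP/def2-SVP//B3LYP-D3(BJ)/def2-SVP in the gas phase. The third returns a -23.5 kcal/mol reaction energy in electronic energy between the separate, relaxed molecules of the two sides at M06-2X/6-31G(d)//B3LYP-D3(BJ)/def2-SVP in the gas phase. The fourth comes out at a -23.1 kcal/mol reaction energy in electronic energy between the separate, relaxed molecules of the two sides at ωB97X-D/def2-SVP//B3LYP-D3(BJ)/def2-SVP in the gas phase.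

How far does each barrier stand from the value at the level of the geometry? Beginning with the first single point, in electronic energy in the gas phase, the change from B3LYP-D3(BJ)/def2-SVP to B3LYP/6-31G(d)//B3LYP-D3(BJ)/def2-SVP raises the barrier, counted from the separated molecules, by 5.6 kcal/mol. For the second, in electronic energy in the gas phase, the change from B3LYP-D3(BJ)/def2-SVP to B3LYP/def2-SVP//B3LYP-D3(BJ)/def2-SVP raises the barrier, counted from the separated molecules, by 7.4 kcal/mol. For the third, in electronic energy in the gas phase, the change from B3LYP-D3(BJ)/def2-SVP to M06-2X/6-31G(d)//B3LYP-D3(BJ)/def2-SVP raises the barrier, counted from the separated molecules, by 3.7 kcal/mol. And for the fourth, in electronic energy in the gas phase, the change from B3LYP-D3(BJ)/def2-SVP to ωB97X-D/def2-SVP//B3LYP-D3(BJ)/def2-SVP raises the barrier, counted from the separated molecules, by 4.6 kcal/mol.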